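Which bonds must be made and broken in `CC(=O)[C:2]1=[CH:4][CH2:1][C:7](=[O:3])[CH2:9]1>>CC(=O)[C:2]([CH:4]=[CH2:1])=[CH2:9].[C-:7]#[O+:3]`, between which labelled atoms, and what does the calculation give for this step?

The step drawn here, read from left to right, is a cheletropic loss of carbon monoxide from a cyclic ketone to a diene.

The bonds C1-C7 and C9-C7 break, and no two atoms that are apart in the reactant become bonded. The reactant `CC(=O)[C:2]1=[CH:4][CH2:1][C:7](=[O:3])[CH2:9]1` is a five-membered ring of C2, C4, C1, C7 and C9, with C7 as the ketone carbon bearing O3 and with a double bond between C2 and C4. C1 and C9 are the methylene carbons on either side of C7. C4 carries one hydrogen, and C2 carries an acetyl group. On the product side stand two molecules: the open-chain diene `[CH2:1]=[CH:4][C:2](=[CH2:9])C(C)=O` and carbon monoxide `[C-:7]#[O+:3]`, made of C7 and O3. In the diene, C1-C4 rises to a double bond, C2-C9 rises to a double bond, and C4-C2 drops to a single bond. C7-O3, drawn double in the ketone, is drawn triple in carbon monoxide, with a formal negative charge on C7 and a formal positive charge on O3.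

Both levels are run on one set of geometries, from B3LYP-D3(BJ)/def2-SVP; a reaction energy is the difference between the separate, relaxed molecules of the two sides; electronic energies in the gas phase are used throughout. This step's reaction energy is 32.8 kcal/mol at B3LYP-D3(BJ)/def2-SVP and 28.4 kcal/mol at ωB97M-V/def2-TZVP: a shift of -4.4 kcal/mol. In this class, with 454 steps counted, the shift has a median of -4.6 kcal/mol, eight of ten from -6.5 kcal/mol to -3.4 kcal/mol; this step is among those counted and lies inside that span. On a further step of the class, the class's rule gives that step's reaction energy at ωB97M-V/def2-TZVP as the one at B3LYP-D3(BJ)/def2-SVP less 4.6 kcal/mol, usually to within 1.9 kcal/mol (how far that span reaches from its median); the margin tells how well the one level can stand in for the other in this class, not how accurate either is. For this step the rule yields 32.8 kcal/mol less 4.6 kcal/mol, that is 28.2 kcal/mol; the value computed at ωB97M-V/def2-TZVP is 28.4 kcal/mol; the difference, 0.2 kcal/mol, is inside the margin.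

How often such an estimate holds was counted on some computed cases of the class; for further cases it may hold less often.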